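I start at the reactant end, with both partners intact. One is `COc1ccc([CH:7]=[N+:3]=[N-:9])cc1`. The other is `FC(F)(F)[C:2]#[CH:5]`. I read the first one atom by atom. C7 carries a hydrogen and the methoxy-bearing aryl ring. C7 is drawn with a double bond to N3. N3 holds the formal positive charge. N3 is drawn with a double bond to N9, the terminal nitrogen, which holds the formal negative charge. Now the alkyne. C2 bears the trifluoromethyl group. C5 is the end with the hydrogen. A triple bond joins them.

Next I read the product, `COc1ccc([C@@H:7]2[N:3]=[N:9][C:2](C(F)(F)F)=[CH:5]2)cc1`. It contains a ring made of C7, N3, N9, C2 and C5. I compare the two ends bond by bond. C7-C5 forms. N9-C2 forms. C7-N3 drops to a single bond. The alkyne bond C5-C2 is drawn as a double bond in the product. N3 and N9 are drawn doubly bonded at both ends, and I leave that pair alone. The formal charges are gone in the product. The trifluoromethyl group ends up on the carbon next to N9. The aryl group stays on C7, which now has four single bonds.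

At the transition state the reacting atoms form a ring of five atoms. That much I can read from the connectivity.

Now my questions. Is there one stage or are there several? Where on the path does the transition state lie? How long are the two new bonds there? How high is the climb? Where does each new bond reach the midpoint of its change?

I need conventions in place. For energies, unless something else is named, an energy here is an electronic energy at B3LYP-D3(BJ)/def2-SVP in the gas phase, and a barrier is counted from the complex of the two partners. For the electronic bookkeeping, the charges are IAO charges and the bond orders are of Wiberg's kind, in the IAO basis.

I take the shape of the path as my opening item. In the calculation, the path has a single stage. That leaves one saddle point to find.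

I walk forward and watch the two gaps, from C7 to C5 and from N9 to C2. At the top of the profile, 31% into the stretch of the path in which the bonds change, the electronic energy at B3LYP-D3(BJ)/def2-SVP in the gas phase stands at 13.0 kcal/mol above the complex of the two partners; C7-C5 is 2.24 Å long (bond order 0.30), N9-C2 is 2.33 Å long (0.23). As for its position, judged by how far the bond changes have come, the transition state is early.

The height is the next thing to fix. The geometry's own method yields a barrier of 13.0 kcal/mol in electronic energy above the complex of the two partners at B3LYP-D3(BJ)/def2-SVP in the gas phase. The single-point refinement on that geometry returns a barrier of 14.0 kcal/mol in electronic energy above the complex of the two partners at ωB97M-V/def2-TZVP//B3LYP-D3(BJ)/def2-SVP in the gas phase.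

Now the midpoints, one bond at a time. For the carbon-carbon contact, C7-C5 reaches half of its change at 45% of the stretch of the path in which the bonds change. For the nitrogen-carbon contact, N9-C2 reaches half of its change at 57% of that stretch.

I move on to the product end. What I look at there is the closed ring: the lengths of the two new bonds, their bond orders, and the energy. Near the end, 98% into the stretch of the path in which the bonds change, the electronic energy at B3LYP-D3(BJ)/def2-SVP in the gas phase stands at 36.4 kcal/mol below the complex of the two partners; C7-C5 is 1.54 Å long (bond order 0.98), N9-C2 is 1.55 Å long (0.98).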